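Groups around the reacting atoms, as drawn: `CCOC(C[C@@H]1[C@@H]([C@H](OC=C1C(OC)=O)C)[CH:6]=[O:2])=O.[C@H]1(CCC[N:1]1[C:11]1CCCC[CH:10]=1)[C:8](=O)[OH:3]>>[OH:2][C@@H:6]([C@H:10]1CCCC/[C:11]1=[N+:1]1/[C@H]([C:8](=O)[O-:3])CCC1)[C@H]1[C@H](C(C(=O)OC)=CO[C@@H]1C)CC(OCC)=O`.

The change drawn is an addition of a proline enamine to an aldehyde.

The substrate carries a six-membered ring with one oxygen in it. The aldehyde carbon C6 sits on a ring carbon. That ring carbon has two carbon neighbours in the ring: one bears the methyl group, the other bears the side chain with the ethyl ester. In the cyclohexanone proline enamine, C10 is double-bonded to C11, and C11 carries N1 of the proline ring. The carboxylic acid sits on the ring carbon next to N1, with H3 on O3.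

Two bonds form, C6-C10 and O2-H3, and H3-O3 breaks. C11-C10 becomes single, N1-C11 becomes a double bond, and C6-O2 drops to a single bond. In the product N1 has a positive formal charge and O3 a negative one.

What should this cost? The forecaster reasoned that the branched ring carbon next to C6 would impede the approach of the enamine. It reasoned that the ring oxygen and the ester groups would give only mild activation. The forecaster argued that the acid's contact with the aldehyde would lower the energy of the reactants and add to the barrier. It expected a barrier a little above that of a simple aldehyde.

Now the proton. The forecaster reasoned that alkoxide character on O2 would build as C6-C10 shortens. It argued that an alkoxide should be the stronger base than a carboxylate. The forecaster pictured H3 near the middle between O3 and O2, slightly closer to O3.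

The saddle point has lengths of 2.03 Å for C6-C10 and 1.39 Å for O2-H3 and 1.07 Å for H3-O3 at the saddle. The forecast of 1.27 Å for O2-H3 ended up 0.12 Å too short. The guess of 1.17 Å for H3-O3 lay 0.10 Å too long. For reference, the two sides have an H3-O3 separation of 0.98 Å at the path's start, O2-H3 measuring 0.99 Å at the path's product end and C6-C10 measuring 1.57 Å at the end of the path.

How far has each bond changed? The bond orders are Wiberg values, by GFN2-xTB. The three reacting bonds show a bond order of 0.41 for C6-C10 in the transition state, a bond order of 0.23 for O2-H3 and a bond order of 0.60 for H3-O3. In the enamine unit the computation returns a bond order of 1.34 for C11-C10 and a bond order of 1.37 for N1-C11. The carbon-oxygen bonds stand at a bond order of 1.41 for C6-O2 and a bond order of 1.25 for O3-C8.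

How high is the step? Gas-phase electronic energy is meant, counted from the complex of both partners, where nothing else is named. A neural network potential named OrbMol v2 supplied the geometries and energies. This step has a barrier of 18.6 kcal/mol. The blind guess of 13.0 kcal/mol for the barrier ended up 5.6 kcal/mol too low. For the product side, the calculation gives a reaction energy that comes to -2.1 kcal/mol between the minima at either end. One initial conformer lies behind the barrier. The potential approximates ωB97M-V in def2-TZVPD. To agree with DFT on like steps, the energy of the saddle point was lowered by three tenths of a kcal/mol.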